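`Br[c:1]1o[cH:7][cH:2][cH:9]1.C[C:4](C=O)=[CH2:5]>>C[C@@:4]1(C=O)[C@:1]2(Br)O[C@@H:7]([CH:2]=[CH:9]2)[CH2:5]1`

`CC[c:1]1o[cH:7][cH:2][cH:9]1.C[C:4](C=O)=[CH2:5]>>CC[C@:1]12O[C@H:7]([CH:2]=[CH:9]1)[CH2:5][C@@:4]2(C)C=O`

As drawn, from left to right, either reaction is a Diels-Alder reaction.

Same in both: the partner is methacrolein, and its C4-C5 double bond is the one that reacts. C5 is the methylene end; C4 carries a methyl group and a formyl group. The other molecule is a furan in both members, a five-membered ring of one oxygen and four carbons, running C1, C9, C2, C7 round the ring, so C1 and C7 are the two carbons bonded to the oxygen. Bond changes, told once for both: C1-C4 forms and C7-C5 forms, closing a new ring. Nothing drawn breaks. C4-C5 drops to a single bond, C1-C9 drops to a single bond, C2-C7 drops to a single bond, and C9-C2 rises to a double bond. What differs is one group on C1: a bromine atom in the bromo member, an ethyl group in the ethyl member. C7 carries a hydrogen in both. The changed group therefore sits directly on an atom that gains a bond, and it stays there in the product. The products are bicyclic ethers: a six-membered carbon ring, C1, C9, C2, C7, C5, C4, with C9-C2 as its double bond and the oxygen bridging C1 and C7. C4 keeps its methyl and formyl groups, and C5 is now a ring methylene.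

A gap is called only where it is larger than 1.0 kcal/mol; a barrier means, for both members, the height above the separated molecules; both levels use one set of geometries, optimised at B3LYP-D3(BJ)/def2-SVP; all barriers here are electronic energies in the gas phase. Each member's transition state is the exo one; the endo paths are not compared here.

At B3LYP-D3(BJ)/def2-SVP the barrier is 16.8 kcal/mol for the bromo member and 14.1 kcal/mol for the ethyl member; the gap is 2.7 kcal/mol, and the lower barrier is the ethyl member's.

For the bromo member the barrier at ωB97M-V/def2-TZVP is 22.7 kcal/mol, for the ethyl member it is 20.8 kcal/mol, a gap of 1.9 kcal/mol with the ethyl member as the lower.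

The bromo member's barrier moves by +5.9 kcal/mol from B3LYP-D3(BJ)/def2-SVP to ωB97M-V/def2-TZVP, the ethyl member's by +6.7 kcal/mol; taken as the ethyl member's barrier less the bromo member's, the gap is -2.7 kcal/mol at B3LYP-D3(BJ)/def2-SVP and -1.9 kcal/mol at ωB97M-V/def2-TZVP, a move of 0.8 kcal/mol.

For the 3,504 pairs counted in this class, which 3,747 reactions make up, a single barrier moves by a median of 6.8 kcal/mol, the gap of a pair by a median of 0.4 kcal/mol, signs left aside; eight of ten gaps stay within 0.8 kcal/mol; 2,050 of the pairs have a gap that is called at B3LYP-D3(BJ)/def2-SVP: at ωB97M-V/def2-TZVP the order is kept in 1,708 of these, turned round in 3 and too close to call in 339; this pair is one of those counted.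

When a further pair of the class is taken up, the estimate of the gap at ωB97M-V/def2-TZVP is the gap at B3LYP-D3(BJ)/def2-SVP, to within 0.8 kcal/mol in eight cases of ten; a single barrier is another matter: its median move, 6.8 kcal/mol, is at least twice the gap's, 0.4 kcal/mol; these numbers leave aside how near either level comes to the truth.

This pair's own move of the gap, 0.8 kcal/mol, lies within the 0.8 kcal/mol that covers eight cases of ten; and the order stands: the lower barrier is the ethyl member's at B3LYP-D3(BJ)/def2-SVP and at ωB97M-V/def2-TZVP.

How often such an estimate holds was counted on some computed cases of the class; for further cases it may hold less often.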